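The cyano member: `O=[C:9]=[CH2:1].N#C[C:8]#[CH:4]>>N#C[C:8]1=[CH:4][CH2:1][C:9]1=O`. The trimethylsilyl member: `O=[C:9]=[CH2:1].C[Si](C)(C)[C:8]#[CH:4]>>C[Si](C)(C)[C:8]1=[CH:4][CH2:1][C:9]1=O`.

The pair shown is made of two reactions of a single class: from left to right as drawn, a [2+2] cycloaddition of a ketene with an alkyne to a cyclobutenone each time.

One swap separates the two drawings: a cyano group in the cyano member, a trimethylsilyl group in the trimethylsilyl member. On the left of each arrow stand two separate molecules: the ketene, with C1 as its methylene end and C9 as its carbonyl carbon, and a terminal alkyne, with C4 as its hydrogen-bearing end and C8 as its inner carbon. On the right stands one molecule, with a four-membered ring of C1, C4, C8 and C9. Two bonds are new there, C1-C4 and C9-C8. No pair of bonded atoms is parted. C1-C9 is double on the left and single on the right; C8-C4 is triple on the left and double on the right. The swapped group sits directly on C8, an atom whose bonds change: on an alkyne carbon at the left, on a ring carbon at the right.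

What is compared throughout is the electronic reaction energy at B3LYP-D3(BJ)/def2-SVP; a difference of 1.0 kcal/mol or less is too close to call; above that, the lower reaction energy is the more negative or less positive one; in the solvent model no structure is relaxed again: reactants and products stand as optimised in the gas phase; either member's reaction energy is a difference between the separate, relaxed molecules of the two sides: right-hand side less left-hand side.

The reaction energies in the gas phase are -40.2 kcal/mol (the cyano member) and -35.7 kcal/mol (the trimethylsilyl member), so that the cyano member lies 4.5 kcal/mol lower.

The cyano member has a reaction energy of -40.9 kcal/mol in a conductor-like polarizable continuum model of toluene, the trimethylsilyl member one of -35.2 kcal/mol: the cyano member is lower in reaction energy by 5.7 kcal/mol.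

The difference, the trimethylsilyl member's reaction energy less the cyano member's, is itself a reaction energy: that of a formal exchange, the trimethylsilyl member's reaction run forwards and the cyano member's run backwards.

Between the gas phase and the conductor-like model of toluene the shifts in reaction energy are -0.7 kcal/mol for the cyano member, +0.5 kcal/mol for the trimethylsilyl member; the difference reads +4.5 kcal/mol in the gas phase and +5.7 kcal/mol in the conductor-like model of toluene and so changes by 1.2 kcal/mol.

For 63 pairs from 55 reactions of the class, 0.3 kcal/mol is the median size of a difference's change, 0.5 kcal/mol that of a reaction energy's shift; in eight pairs out of ten the change is 0.9 kcal/mol or less; 57 pairs can be ranked in the gas phase, and in the conductor-like model of toluene the ranking is unchanged in 54, reversed in none and lost, as too close, in 3; this pair was itself counted.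

On a further pair from this class, the difference in the conductor-like model of toluene can be put equal to the one in the gas phase, a rule that is off by 0.9 kcal/mol or less eight times out of ten; of the 57 ranked pairs the ranking survives in 54; single reaction energies are shifted more, but less than twice as much: 0.5 kcal/mol against 0.3 kcal/mol in the median; agreement between the two settings is counted; the accuracy of the continuum model is a separate matter.

For this pair the rule is off by 1.2 kcal/mol, a miss outside the 0.9 kcal/mol that covers eight pairs in ten; and the cyano member keeps the lower reaction energy from the gas phase to the conductor-like model of toluene.

How often such an estimate holds was counted on some computed cases of the class; for further cases it may hold less often.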